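`Brc1ccc([S@:8]([S:6][CH3:7])=[O:9])cc1>>[CH2:7]=[S:6].Brc1ccc([S:8][OH:9])cc1`

`C1CCC([S@:8]([S:6][CH3:7])=[O:9])C1>>[CH2:7]=[S:6].C1CCC([S:8][OH:9])C1`

Each of the two reactions drawn here, read from left to right, is a syn elimination of a thiosulfinate over five centres, giving a thiocarbonyl compound and a sulfenic acid.

What stays the same in both reactions is the chain that carries the change: a methyl carbon C7 bearing H7, bonded to S6, which is bonded to S8, and S8 bears the oxygen O9. S6 and S8 make up the sulfur-sulfur link of the thiosulfinate, and O9 is drawn doubly bonded to S8. In the 4-bromophenyl member and the cyclopentyl member alike, H7 passes from C7 to O9: the H7-O9 bond forms and the H7-C7 bond breaks. In the same step S6-S8 breaks, C7-S6 rises to a double bond, and S8-O9 drops to a single bond. The one group that is changed stands directly on S8, an atom that loses a bond, and is joined to it through a ring carbon. In the 4-bromophenyl member this group is a benzene ring of six carbons, with bromine on the carbon opposite the one bonded to S8. In the cyclopentyl member it is a saturated ring of five carbons. Each reaction gives two products. One is the thiocarbonyl compound of C7 and S6, identical for both members. The other is a sulfenic acid, in which S8 carries the changed group and O9, and O9 carries the former H7.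

Gaps of 1.0 kcal/mol or less are left uncalled; the two barriers have one kind of zero: the reactant at its lowest located minimum; both levels are asked on one set of geometries, optimised at B3LYP-D3(BJ)/def2-SVP; the barriers are told in electronic energy, in the gas phase. At M06-2X/def2-TZVP the barrier is 27.8 kcal/mol for the 4-bromophenyl member and 26.6 kcal/mol for the cyclopentyl member; between the two lies a gap of 1.2 kcal/mol, the cyclopentyl member being the lower. For the 4-bromophenyl member the barrier at ωB97M-V/def2-TZVP is 29.9 kcal/mol, for the cyclopentyl member it is 28.7 kcal/mol; between the two lies a gap of 1.2 kcal/mol, the cyclopentyl member being the lower. With the change of level the 4-bromophenyl member's barrier moves by +2.1 kcal/mol and the cyclopentyl member's by +2.1 kcal/mol: taken as the cyclopentyl member's barrier less the 4-bromophenyl member's, the gap is -1.2 kcal/mol before the change and after, no move to the tenth. Over 64 counted pairs, made of 51 reactions of this class, 2.1 kcal/mol is the median size of a barrier's move and 0.2 kcal/mol that of a gap's; eight of ten gaps move by 0.3 kcal/mol or less; the order that is called at M06-2X/def2-TZVP, in 35 pairs, stands at ωB97M-V/def2-TZVP in 33, is turned round in none and is too close to call in 2; this pair is among those counted. Turning to a further pair of the class, the estimate of the gap at ωB97M-V/def2-TZVP is the gap at M06-2X/def2-TZVP, to within 0.3 kcal/mol in eight cases of ten; against a gap's 0.2 kcal/mol, a barrier's own median move is 2.1 kcal/mol: twice as much or more; what is counted is how the change of level carries through a pair, not the error of either level. This pair's gap moves by 0.0 kcal/mol, within the 0.3 kcal/mol that eight of ten keep; the pair's order holds: the cyclopentyl member has the lower barrier at M06-2X/def2-TZVP and at ωB97M-V/def2-TZVP.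

How often such an estimate holds was counted on some computed cases of the class; for further cases it may hold less often.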